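What can be read off the drawing before any number is asked for? The reactant `O=[CH:8][CH:6]1CO[CH2:4]1` is a four-membered ring of three carbons and one oxygen. C6 is the ring carbon opposite the oxygen, and it carries the formyl group through C8. C4 is a ring neighbour of C6, it is bonded to the ring oxygen, and H4 is one of its hydrogens. The product `O=[CH:8][C@@H:4]1OC[CH2:6]1` keeps the ring, but now C8 sits on C4, next to the oxygen, and the former H4 sits on C6.

Which bonds have to change, then? C4-H4 breaks and C8-C6 breaks. C6-H4 forms and C8-C4 forms. The ring bond between C4 and C6 is drawn the same on both sides, so two groups swap places on two neighbouring carbons, and the reacting atoms C4, H4, C6 and C8 make up a ring of four atoms at the saddle point.

What would one expect from the structures alone? The forecaster pictured the hydrogen and the formyl carbon both bridging the two ring carbons in one event. It reasoned that no helper atom and no separation of charge would ease the exchange, so the barrier should be very high. The forecaster thought the hydrogen would be shared about evenly between its two carbons, and it guessed the C6-H4 distance from that. The forecaster argued that the heavier formyl carbon would have to swing over a longer arc, so its contact with C6 should be long. From that stretch the forecaster inferred that C8-C6 would have lost much of its bond order, and it concluded that C8-C6 would be further along than C6-H4.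

How long are the four bonds at the saddle point? The calculation gives C4-H4 at 1.27 Å and C8-C6 at 1.55 Å and C6-H4 at 1.38 Å and C8-C4 at 1.56 Å at the transition state. What are the carbon-carbon lengths to be held against? The calculation gives a C8-C6 distance of 1.50 Å in the reactant as the data set optimised it, and for the new bond a C8-C4 distance of 1.51 Å in the product as the data set optimised it. On the breaking carbon-carbon bond: the blind forecast of 1.95 Å for C8-C6 at the transition state was 0.40 Å too long. On the forming bond to hydrogen: the forecast of 1.35 Å for C6-H4 was 0.03 Å too short, which counts as a hit.

Lengths alone do not say how far a bond has changed, so what measure is used? Here the charges are IAO charges and the bond orders are of Wiberg's kind, in the IAO basis, at B3LYP-D3(BJ)/def2-SVP on the data set's geometries. For the formyl carbon the calculation gives a C8-C6 bond order of 0.83 at the transition state and a C8-C4 bond order of 0.79. For the hydrogen it gives a C4-H4 bond order of 0.50 and a C6-H4 bond order of 0.36. As shares of each change: C8-C6 stands at 17% of its change in bond order, and C8-C4 stands at 81% of its change in bond order. For the bonds to hydrogen: C4-H4 stands at 47% of its change in bond order, and C6-H4 stands at 38% of its change in bond order. On the two bonds that were compared: the blind forecast that C8-C6 would be further along than C6-H4 at the transition state does not hold: at the transition state, C8-C6 is less advanced than C6-H4. On the two bonds of C8: at the transition state, C8-C4 is further along than C8-C6.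

Does the hydrogen carry charge while it bridges? The calculation gives H4 with a charge of 0.13 e in the reactant as the data set optimised it, against H4 with a charge of 0.22 e at the transition state.

Which side does the saddle point look like? Over all four bonds, on average the four forming and breaking bonds stand at 46% of their change in bond order, and the transition state is central.

Only now the energies, and what has to be known is how they are counted: what follows is electronic energy at ωB97X-D3/def2-TZVP in the gas phase wherever nothing else is named, with each barrier counted from the reactant as the data set optimised it. The energies at ωB97X-D3/def2-TZVP are those of the data set of Grambow, Pattanaik and Green; the set checked that the motion of the imaginary mode fits the bonds that change and reports no path followed down from the saddle point; bond orders, charges and any energy named at B3LYP-D3(BJ)/def2-SVP are ours, on the data set's geometries. The data set lists this step in the opposite direction: the side told here as the reactant is the one that it lists as the product, and the barrier told here is counted from the data set's own energies of the saddle point and of that side.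

How high is the climb? The calculation gives a barrier in electronic energy at ωB97X-D3/def2-TZVP in the gas phase (above the reactant as the data set optimised it) that comes to 94.6 kcal/mol. On that height: the blind forecast of 65.0 kcal/mol for the barrier in electronic energy at ωB97X-D3/def2-TZVP in the gas phase (above the reactant as the data set optimised it) was 29.6 kcal/mol too low. How do the two sides compare? The calculation gives a reaction energy in electronic energy at ωB97X-D3/def2-TZVP in the gas phase (between the two sides as the data set optimised them) that comes to -1.2 kcal/mol. And the way back? For it the calculation gives a reverse barrier in electronic energy at ωB97X-D3/def2-TZVP in the gas phase (above the product as the data set optimised it) that comes to 95.8 kcal/mol.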